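`CC[C:8]1=[CH:3][CH2:7][N:2]=[N:5][C@@H:4]1C`

A: An ethyl group sits on C8 and a methyl group on C4, and C4 is bonded to N5. C3 carries one hydrogen, and C7 is a methylene next to N2. The step as drawn is `CC[C:8]1=[CH:3][CH2:7][N:2]=[N:5][C@@H:4]1C>>CC/[C:8]([CH:3]=[CH2:7])=[CH:4]\C.[N:2]#[N:5]`.

B: Six ring atoms on the left, two of them nitrogen, and two molecules on the right. What changes?

A: The step drawn here, read from left to right, is a retro-Diels-Alder loss of dinitrogen from a 3,6-dihydropyridazine to a diene. C7-N2 and C4-N5 break. C7-C3 and C8-C4 each rise to a double bond, and C3-C8 drops to a single bond. N2-N5 rises to a triple bond, and N2 and N5 end up in dinitrogen.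

B: At which level was the geometry found?

A: The saddle point and the minima on both sides were optimised at B3LYP-D3(BJ)/def2-SVP in the gas phase. Each other level here is a single point on those geometries.

B: Then two questions are open. How high is the saddle point at that level, and by how much does the number differ at the others?

A: What follows is electronic energy at B3LYP-D3(BJ)/def2-SVP in the gas phase wherever nothing else is named, with each barrier counted from the reactant at its lowest located minimum. On that footing the step has a 9.4 kcal/mol barrier in electronic energy above the reactant at its lowest located minimum at B3LYP-D3(BJ)/def2-SVP in the gas phase. For the step as a whole, the calculation finds a -30.8 kcal/mol reaction energy in electronic energy between the separate, relaxed molecules of the two sides at B3LYP-D3(BJ)/def2-SVP in the gas phase.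

B: Which single point comes next?

A: The same functional with a new basis set gives a 7.9 kcal/mol barrier in electronic energy above the reactant at its lowest located minimum at B3LYP-D3(BJ)/def2-TZVP//B3LYP-D3(BJ)/def2-SVP in the gas phase. For the whole step it gives a -36.9 kcal/mol reaction energy in electronic energy between the separate, relaxed molecules of the two sides at B3LYP-D3(BJ)/def2-TZVP//B3LYP-D3(BJ)/def2-SVP in the gas phase.

B: And the shift?

A: Going from B3LYP-D3(BJ)/def2-SVP to B3LYP-D3(BJ)/def2-TZVP//B3LYP-D3(BJ)/def2-SVP, in electronic energy in the gas phase, lowers the barrier, counted from the reactant at its lowest located minimum, by 1.5 kcal/mol.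

B: What about M06-2X/def2-TZVP?

A: Here the saddle point carries an 11.6 kcal/mol barrier in electronic energy above the reactant at its lowest located minimum at M06-2X/def2-TZVP//B3LYP-D3(BJ)/def2-SVP in the gas phase. The two sides are separated by a -36.4 kcal/mol reaction energy in electronic energy between the separate, relaxed molecules of the two sides at M06-2X/def2-TZVP//B3LYP-D3(BJ)/def2-SVP in the gas phase. As for the shift, going from B3LYP-D3(BJ)/def2-SVP to M06-2X/def2-TZVP//B3LYP-D3(BJ)/def2-SVP, in electronic energy in the gas phase, raises the barrier, counted from the reactant at its lowest located minimum, by 2.2 kcal/mol.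

B: And the next functional?

A: This single point has a 12.5 kcal/mol barrier in electronic energy above the reactant at its lowest located minimum at ωB97M-V/def2-TZVP//B3LYP-D3(BJ)/def2-SVP in the gas phase. The step as a whole comes with a -35.4 kcal/mol reaction energy in electronic energy between the separate, relaxed molecules of the two sides at ωB97M-V/def2-TZVP//B3LYP-D3(BJ)/def2-SVP in the gas phase. Again the shift: going from B3LYP-D3(BJ)/def2-SVP to ωB97M-V/def2-TZVP//B3LYP-D3(BJ)/def2-SVP, in electronic energy in the gas phase, raises the barrier, counted from the reactant at its lowest located minimum, by 3.1 kcal/mol.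

B: One name remains, with two basis sets. What does the basis set of the geometry give?

A: The saddle point then has a 14.9 kcal/mol barrier in electronic energy above the reactant at its lowest located minimum at ωB97X-D/def2-SVP//B3LYP-D3(BJ)/def2-SVP in the gas phase. For the whole step there is a -28.0 kcal/mol reaction energy in electronic energy between the separate, relaxed molecules of the two sides at ωB97X-D/def2-SVP//B3LYP-D3(BJ)/def2-SVP in the gas phase. In terms of the shift, going from B3LYP-D3(BJ)/def2-SVP to ωB97X-D/def2-SVP//B3LYP-D3(BJ)/def2-SVP, in electronic energy in the gas phase, raises the barrier, counted from the reactant at its lowest located minimum, by 5.5 kcal/mol.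

B: And ωB97X-D/def2-TZVP?

A: That last single point gives a 13.2 kcal/mol barrier in electronic energy above the reactant at its lowest located minimum at ωB97X-D/def2-TZVP//B3LYP-D3(BJ)/def2-SVP in the gas phase. The step as a whole has a -34.0 kcal/mol reaction energy in electronic energy between the separate, relaxed molecules of the two sides at ωB97X-D/def2-TZVP//B3LYP-D3(BJ)/def2-SVP in the gas phase.

B: Its shift?

A: Going from B3LYP-D3(BJ)/def2-SVP to ωB97X-D/def2-TZVP//B3LYP-D3(BJ)/def2-SVP, in electronic energy in the gas phase, raises the barrier, counted from the reactant at its lowest located minimum, by 3.9 kcal/mol.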